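Both molecules, `CC[C@@]1(c2ccc(C(C)=O)cc2)CC(=O)O1` and `CC[C@@]1(C2CC2)CC(=O)O1`, are built on a four-membered lactone ring. In the labelled form `CC[C@@:9]1(c2ccc(C(C)=O)cc2)[CH2:5][C:6](=O)[O:3]1` the ring runs through C9, C5, C6 and O3, and C6 carries the carbonyl oxygen. C9 bears an ethyl group in both members. The group that varies stands directly on C9: the 4-acetylphenyl group in one member, the cyclopropyl group in the other. The change thus sits on an atom that gives up a ring bond in the reaction. C5-C6 breaks, C9-O3 breaks, C5-C9 and C6-O3 each rise to a double bond, and carbon dioxide departs from the alkene.

The forecaster reasoned that positive charge would build up at C9 and that a group able to share it should lower the barrier. It argued that the para acetyl group would pull electron density out of the aryl ring and weaken the help of that ring. The forecaster judged that the bent carbon-carbon bonds of the cyclopropyl group should overlap well with the developing empty orbital at C9. The forecaster concluded that the cyclopropyl member should have the lower barrier and that a clear gap should separate the two members.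

The level is ωB97M-V/def2-TZVP//B3LYP-D3(BJ)/def2-SVP in the gas phase and the energies are given in electronic energy, unless something else is named; a barrier is counted from the reactant at its lowest located minimum. The blind forecast that the cyclopropyl member would have the lower barrier holds: the barrier in electronic energy above the reactant at its lowest located minimum at ωB97M-V/def2-TZVP//B3LYP-D3(BJ)/def2-SVP in the gas phase for the 4-acetylphenyl member, 39.6 kcal/mol, is higher than that for the cyclopropyl member, 35.6 kcal/mol. On the size of the separation, the blind forecast of 2.5 kcal/mol for the gap by which the cyclopropyl member would lie below the other, both barriers taken in electronic energy above the reactant at its lowest located minimum at ωB97M-V/def2-TZVP//B3LYP-D3(BJ)/def2-SVP in the gas phase, came out 1.5 kcal/mol too small, which counts as a hit. Set side by side in the calculation, the barrier in electronic energy above the reactant at its lowest located minimum at ωB97M-V/def2-TZVP//B3LYP-D3(BJ)/def2-SVP in the gas phase of the 4-acetylphenyl member lies 4.0 kcal/mol above that of the cyclopropyl member.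

What do the two transition states look like? For the bonds that break, the bond orders are of Wiberg's kind, in the IAO basis, at B3LYP-D3(BJ)/def2-SVP. The group that varies stands on C9, and C9-O3 is the ring bond to ask about, then C5-C6. Within each structure, C9-O3 is further along than C5-C6 at the transition state of the 4-acetylphenyl member, and C9-O3 is further along than C5-C6 at the transition state of the cyclopropyl member. Between the members, the two members are about the same in the C5-C6 distance, the C9-O3 distance, the mean share of their change in bond order that the two breaking bonds have made and the synchronicity, all at the transition state. Along the path, the transition state is central in both members.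

At the end of the step, with the alkene and carbon dioxide apart, the reaction energy in electronic energy between the separate, relaxed molecules of the two sides at ωB97M-V/def2-TZVP//B3LYP-D3(BJ)/def2-SVP in the gas phase for the 4-acetylphenyl member, -6.1 kcal/mol, is lower than that for the cyclopropyl member, -3.9 kcal/mol. For the method that supplied the geometries, the barrier in electronic energy above the reactant at its lowest located minimum at B3LYP-D3(BJ)/def2-SVP in the gas phase for the 4-acetylphenyl member, 32.9 kcal/mol, is higher than that for the cyclopropyl member, 31.4 kcal/mol.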